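On the diene `C/[CH:6]=[CH:8]/[CH:1]=[CH2:2]`, C6 bears a methyl group and C2 is a bare methylene end. On the aldehyde `CN(C)C(=O)C[CH:4]=[O:9]`, C4 bears one hydrogen and a methylene, and O9 is the carbonyl oxygen. That methylene carries a dimethylcarbamoyl group. The ethoxycarbonyl member, `CCOC(=O)C[CH:4]=[O:9]`, has an ester group in the same place.

What do these molecules become? The reaction as drawn is `C/[CH:6]=[CH:8]/[CH:1]=[CH2:2].CN(C)C(=O)C[CH:4]=[O:9]>>CN(C)C(=O)C[C@@H:4]1[CH2:2][CH:1]=[CH:8][C@H:6](C)[O:9]1`. Two bonds form, C2-C4 and C6-O9, and a six-membered ring closes. C1-C8 rises to a double bond. C2-C1 drops to a single bond, C8-C6 drops to a single bond, and C4-O9 drops to a single bond. The ethoxycarbonyl member changes the same bonds.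

Where does the change sit? It sits further off than any atom next to a reacting one. The methylene beside C4 is common to both members, and the group that differs hangs on that methylene.

What should such a distant change do? The forecaster reasoned that the group would reach C4 only through the saturated methylene and would be strongly damped. It thought the ester group would withdraw electrons somewhat better than the amide group. It reasoned that the nitrogen lone pair would feed into the amide carbonyl. It expected a slightly more electron-poor aldehyde to be a slightly better partner for this diene. It also thought the amide oxygen might make a slightly better contact with the diene hydrogens, and that the two small effects would pull in opposite directions. The forecaster concluded that the two barriers would sit close together, with the ester member very slightly below the other.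

Unless something else is named, an energy here is an electronic energy at ωB97M-V/def2-TZVP on geometries from B3LYP-D3(BJ)/def2-SVP in the gas phase and a barrier is counted from the separated molecules. The blind forecast that the two barriers would come out about the same does not hold: the barrier in electronic energy above the separated molecules at ωB97M-V/def2-TZVP//B3LYP-D3(BJ)/def2-SVP in the gas phase for the dimethylcarbamoyl member, 21.5 kcal/mol, is higher than that for the ethoxycarbonyl member, 19.7 kcal/mol. On the size of the gap, the blind forecast of 0.5 kcal/mol for the gap between the two barriers in electronic energy above the separated molecules at ωB97M-V/def2-TZVP//B3LYP-D3(BJ)/def2-SVP in the gas phase came out 1.3 kcal/mol too small. In the calculation, the barrier in electronic energy above the separated molecules at ωB97M-V/def2-TZVP//B3LYP-D3(BJ)/def2-SVP in the gas phase of the ethoxycarbonyl member lies 1.8 kcal/mol below that of the dimethylcarbamoyl member.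

What do the transition states look like? In each member the reacting atoms form a ring of six atoms, and the shape is endo. C2-C4 is the bond that reaches the carbon bearing the changed side chain, and C6-O9 is the other forming bond. The bond orders are of Wiberg's kind, in the IAO basis, at B3LYP-D3(BJ)/def2-SVP. C2-C4 is further along than C6-O9 at the transition state of the dimethylcarbamoyl member, and at the transition state of the ethoxycarbonyl member, C2-C4 is further along than C6-O9. Set side by side, the two members are about the same in the C2-C4 distance, the C6-O9 distance, the mean share of their change in bond order that the two forming bonds have made and the synchronicity, all at the transition state.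

Where on the path do these saddle points stand? Here the transition state is central in both members.

Where does the step end? For the two products, the reaction energy in electronic energy between the separate, relaxed molecules of the two sides at ωB97M-V/def2-TZVP//B3LYP-D3(BJ)/def2-SVP in the gas phase for the dimethylcarbamoyl member, -29.8 kcal/mol, and that for the ethoxycarbonyl member, -30.1 kcal/mol, are about the same.

One further view of the barriers remains: the barrier in electronic energy above the separated molecules at B3LYP-D3(BJ)/def2-SVP in the gas phase for the dimethylcarbamoyl member, 16.4 kcal/mol, is higher than that for the ethoxycarbonyl member, 14.4 kcal/mol.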